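`O=[S@:6](C(F)(F)F)[O:1][CH2:9][C:5](Cl)=[CH2:4]`

What does "the barrier" of this step amount to, and how does the number depend on where the count starts and on the level of theory?

The bonds change in a ring of five atoms, S6, O1, C9, C5 and C4, in the step `O=[S@:6](C(F)(F)F)[O:1][CH2:9][C:5](Cl)=[CH2:4]>>O=[S:6](C(F)(F)F)([CH2:4][C:5](Cl)=[CH2:9])=[O:1]`. The step drawn here, read from left to right, is a [2,3] rearrangement of an allyl sulfinate to an allyl sulfone.

Read the two structures atom by atom. On both sides of the arrow, S6 carries the trifluoromethyl group and an oxygen, and the chlorine stays on C5. O1 begins as the bridge between S6 and C9 and ends on S6 alone. C9-O1 breaks and C4-S6 forms, so the three-carbon chain ends up attached to sulfur through its other end. C4-C5 drops to a single bond. C5-C9 rises to a double bond. O1-S6 rises to a double bond.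

Three questions remain open. How high does the saddle point lie above the reactant? From which point is that height counted? What becomes of the number when the same geometries are taken to other levels?

Unless the sentence names something else, read every energy as electronic energy at ωB97M-V/def2-TZVP on geometries from B3LYP-D3(BJ)/def2-SVP in the gas phase and every barrier as measured from the reactant at its lowest located minimum. On this convention, the step has a barrier that comes to 38.4 kcal/mol above the reactant at its lowest located minimum, in electronic energy at ωB97M-V/def2-TZVP//B3LYP-D3(BJ)/def2-SVP in the gas phase.

The other count in the calculation runs from the minimum at the reactant end of the path, a starting point of its own. From there, the step has a barrier that comes to 36.7 kcal/mol above the minimum at the reactant end of the path, in electronic energy at ωB97M-V/def2-TZVP//B3LYP-D3(BJ)/def2-SVP in the gas phase.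

Now the level of theory, with the structures held as they are. Side by side, the barrier in electronic energy above the reactant at its lowest located minimum in the gas phase, always with the saddle point and the minima on both sides as optimised at B3LYP-D3(BJ)/def2-SVP, comes to 38.8 kcal/mol at B3LYP-D3(BJ)/def2-SVP, 40.1 kcal/mol at PBE0-D3(BJ)/def2-SVP, 32.2 kcal/mol at PBE0-D3(BJ)/def2-TZVP, 36.9 kcal/mol at ωB97X-D/def2-TZVP and 38.4 kcal/mol at ωB97M-V/def2-TZVP. Each shift is taken against the level of the geometries. With the basis set kept, in electronic energy in the gas phase, the change from B3LYP-D3(BJ)/def2-SVP to PBE0-D3(BJ)/def2-SVP//B3LYP-D3(BJ)/def2-SVP raises the barrier, counted from the reactant at its lowest located minimum, by 1.3 kcal/mol. Going on to the other basis set, in electronic energy in the gas phase, the change from B3LYP-D3(BJ)/def2-SVP to PBE0-D3(BJ)/def2-TZVP//B3LYP-D3(BJ)/def2-SVP lowers the barrier, counted from the reactant at its lowest located minimum, by 6.6 kcal/mol. For the remaining functional, in electronic energy in the gas phase, the change from B3LYP-D3(BJ)/def2-SVP to ωB97X-D/def2-TZVP//B3LYP-D3(BJ)/def2-SVP lowers the barrier, counted from the reactant at its lowest located minimum, by 1.9 kcal/mol.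

Where does the step lead once the sulfone has formed? The step shows a reaction energy of 5.1 kcal/mol between the minima at the two ends of the path, in electronic energy at B3LYP-D3(BJ)/def2-SVP in the gas phase. The step has a reaction energy of -7.2 kcal/mol between the minima at the two ends of the path, in electronic energy at ωB97M-V/def2-TZVP//B3LYP-D3(BJ)/def2-SVP in the gas phase.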